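`C=[C:5](C)[CH:7](O)[CH2:2][NH:3]N`

Let us draw the ring on the board: at the saddle point the reacting atoms N3, C5, C7 and C2 form a ring of four atoms, and every bond that changes lies in it. We start from `C=[C:5](C)[CH:7](O)[CH2:2][NH:3]N`. C7 carries the hydroxyl group and is joined on one side to C5, the substituted carbon of the isopropenyl group, and on the other side to the methylene carbon C2. C2 in turn holds N3, the inner nitrogen of the hydrazine end.

Now we read the products. In `C=[C:5](C)[NH:3]N` the nitrogen sits on the alkene carbon, so N3-C5 forms. The old link C7-C5 breaks, and C2-N3 breaks as well. What remains of the middle is `O[CH:7]=[CH2:2]`, in which C7-C2 rises to a double bond. Two bonds break and one forms, and the hydrazine unit has changed places with a two-carbon fragment that leaves as an enol.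

What does such an exchange cost in energy? And how does the answer depend on the level at which we ask? Before any number goes on the board we fix our convention: the level is B3LYP-D3(BJ)/def2-SVP in the gas phase and the energies are given in electronic energy, unless something else is named; a barrier is counted from the minimum at the reactant end of the path.

For the climb to the saddle point the calculation finds a 72.2 kcal/mol barrier in electronic energy above the minimum at the reactant end of the path at B3LYP-D3(BJ)/def2-SVP in the gas phase. Across the whole step we write down a reaction energy of 7.0 kcal/mol in electronic energy between the minima at the two ends of the path at B3LYP-D3(BJ)/def2-SVP in the gas phase.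

Now we move along our list and put the same two questions again. Here we get a 73.0 kcal/mol barrier in electronic energy above the minimum at the reactant end of the path at B3LYP/def2-SVP//B3LYP-D3(BJ)/def2-SVP in the gas phase. As for the size of that change, at B3LYP-D3(BJ)/def2-SVP, in electronic energy, the D3(BJ) dispersion term moves the barrier, counted from the minimum at the reactant end of the path, by 0.8 kcal/mol, which counts as about the same. From end to end the same level yields a reaction energy of 5.9 kcal/mol in electronic energy between the minima at the two ends of the path at B3LYP/def2-SVP//B3LYP-D3(BJ)/def2-SVP in the gas phase.

The remaining level on our list comes out with a 77.7 kcal/mol barrier in electronic energy above the minimum at the reactant end of the path at M06-2X/def2-TZVP//B3LYP-D3(BJ)/def2-SVP in the gas phase, and with a reaction energy of 9.9 kcal/mol in electronic energy between the minima at the two ends of the path at M06-2X/def2-TZVP//B3LYP-D3(BJ)/def2-SVP in the gas phase. Set against the geometry's own level, going from B3LYP-D3(BJ)/def2-SVP to M06-2X/def2-TZVP//B3LYP-D3(BJ)/def2-SVP, in electronic energy in the gas phase, raises the barrier, counted from the minimum at the reactant end of the path, by 5.5 kcal/mol.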